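`O=[C:8]1[CH:6]=[C:5](Cl)[C@@H:3]1C(F)F`

Start with what sits around the ring, as you would at the board. The ring has four atoms. C8 carries the carbonyl oxygen, C6 next to it carries a hydrogen, C5 carries the chlorine, and C3 carries a hydrogen and the difluoromethyl group. C3 is joined to C8, so the difluoromethyl group stands right next to the carbonyl carbon. Here is the step: `O=[C:8]1[CH:6]=[C:5](Cl)[C@@H:3]1C(F)F>>O=[C:8]=[CH:6]/[C:5](Cl)=[CH:3]\C(F)F`.

The step drawn here, read from left to right, is an electrocyclic ring opening of a cyclobutenone to a vinylketene.

What has to happen to the bonds? C8-C3 breaks. C8-C6 rises to a double bond, C5-C3 rises to a double bond, and C6-C5 drops to a single bond. So the carbonyl carbon ends up as the central carbon of the ketene, and the chlorine stays on C5.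

How hard should that be? The forecaster reasoned that opening the four-membered ring should drive the step. It thought that vinylketenes should be somewhat high in energy. The forecaster expected the difluoromethyl group to weaken any stabilisation of the open diene. It concluded that the reaction should be close to thermoneutral and slightly favourable. For the barrier, the forecaster expected the chlorine and the difluoromethyl group to nudge it slightly downward.

How high is the climb, then? Energies are given in electronic energy at ωB97M-V/def2-TZVP//B3LYP-D3(BJ)/def2-SVP in the gas phase, unless something else is named, and a barrier is counted from the reactant at its lowest located minimum. The calculation finds a barrier in electronic energy above the reactant at its lowest located minimum at ωB97M-V/def2-TZVP//B3LYP-D3(BJ)/def2-SVP in the gas phase that comes to 27.6 kcal/mol. The blind forecast of 29.0 kcal/mol for the barrier in electronic energy above the reactant at its lowest located minimum at ωB97M-V/def2-TZVP//B3LYP-D3(BJ)/def2-SVP in the gas phase lies 1.4 kcal/mol over the calculated value and counts as a hit.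

What does a bare electronic energy leave out? Zero-point energy is the energy of vibration that every molecule keeps even in its lowest vibrational state. Count that term and you reach a barrier in electronic energy with zero-point energy above the reactant at its lowest located minimum at ωB97M-V/def2-TZVP//B3LYP-D3(BJ)/def2-SVP in the gas phase that comes to 26.0 kcal/mol. Enthalpy is the next stop, with a barrier in enthalpy above the reactant at its lowest located minimum at ωB97M-V/def2-TZVP//B3LYP-D3(BJ)/def2-SVP in the gas phase that comes to 26.0 kcal/mol. Then you come to free energy, and the calculation arrives at a barrier in free energy (harmonic, 1 atm) above the reactant at its lowest located minimum at ωB97M-V/def2-TZVP//B3LYP-D3(BJ)/def2-SVP in the gas phase that comes to 25.9 kcal/mol. Read as a shift, going from electronic energy to free energy (harmonic, 1 atm) at B3LYP-D3(BJ)/def2-SVP in the gas phase lowers the barrier, counted from the reactant at its lowest located minimum, by 1.8 kcal/mol. Now change the treatment of the low modes, and you have a barrier in free energy (low modes after Grimme, 1 atm) above the reactant at its lowest located minimum at ωB97M-V/def2-TZVP//B3LYP-D3(BJ)/def2-SVP in the gas phase that comes to 25.9 kcal/mol. As a shift, going from electronic energy to free energy (low modes after Grimme, 1 atm) at B3LYP-D3(BJ)/def2-SVP in the gas phase lowers the barrier, counted from the reactant at its lowest located minimum, by 1.7 kcal/mol. Switch the standard state as well, and you land on a barrier in free energy (low modes after Grimme, 1 M) above the reactant at its lowest located minimum at ωB97M-V/def2-TZVP//B3LYP-D3(BJ)/def2-SVP in the gas phase that comes to 25.9 kcal/mol.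

Where else can the count start? You can take the minimum at the reactant end of the path, and there you find a barrier in electronic energy above the minimum at the reactant end of the path at ωB97M-V/def2-TZVP//B3LYP-D3(BJ)/def2-SVP in the gas phase that comes to 27.6 kcal/mol.

And where does the step lead? The path ends with a reaction energy in electronic energy between the minima at the two ends of the path at ωB97M-V/def2-TZVP//B3LYP-D3(BJ)/def2-SVP in the gas phase that comes to 0.5 kcal/mol. The other level gives a reaction energy in electronic energy between the minima at the two ends of the path at B3LYP-D3(BJ)/def2-SVP in the gas phase that comes to -0.9 kcal/mol. The separate molecules give a reaction energy in electronic energy between the separate, relaxed molecules of the two sides at ωB97M-V/def2-TZVP//B3LYP-D3(BJ)/def2-SVP in the gas phase that comes to -0.9 kcal/mol. The blind forecast of -3.0 kcal/mol for the reaction energy in electronic energy between the separate, relaxed molecules of the two sides at ωB97M-V/def2-TZVP//B3LYP-D3(BJ)/def2-SVP in the gas phase lies 2.1 kcal/mol under the calculated value.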